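Which bonds have to change in `COC(=O)[C:7]1=[C:4](C(OC)OC)[C@H:6]2O[C@@H:3]1[CH:9]=[CH:5]2>>COC(=O)[C:7]#[C:4]C(OC)OC.o1[cH:6][cH:5][cH:9][cH:3]1`? C6-C4 and C3-C7 break, and no new bond forms between atoms that were apart. C5-C9 drops to a single bond, C6-C5 and C9-C3 gain double-bond character, and C7-C4 rises to a triple bond. The ester group stays on C7, the acetal carbon stays on C4, and the oxygen bridging C6 and C3 stays in the ring that remains.

The step drawn here, read from left to right, is a retro-Diels-Alder loss of an alkyne from a 7-oxanorbornadiene to a furan.

One saddle point lies behind all of this, yet its barrier can be quoted as several numbers. What has to be known before anyone quotes one? Which kind of energy is meant, and counted from where? Which level of theory, and which medium? Does each of these choices move the number, and in which direction?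

A starting convention comes before any value. Energies are given in electronic energy at ωB97M-V/def2-TZVP//B3LYP-D3(BJ)/def2-SVP in the gas phase, unless something else is named, and a barrier is counted from the reactant at its lowest located minimum. For the saddle point on that footing, the calculation finds a barrier in electronic energy above the reactant at its lowest located minimum at ωB97M-V/def2-TZVP//B3LYP-D3(BJ)/def2-SVP in the gas phase that comes to 43.0 kcal/mol.

Does that number stand once vibrations enter? Zero-point energy is the vibrational energy that a molecule keeps in its lowest vibrational state. With that term included, the step shows a barrier in electronic energy with zero-point energy above the reactant at its lowest located minimum at ωB97M-V/def2-TZVP//B3LYP-D3(BJ)/def2-SVP in the gas phase that comes to 40.7 kcal/mol. What about the thermal terms? Next stands a barrier in enthalpy above the reactant at its lowest located minimum at ωB97M-V/def2-TZVP//B3LYP-D3(BJ)/def2-SVP in the gas phase that comes to 41.2 kcal/mol. Taking the vibrations as harmonic, the step has a barrier in free energy (harmonic, 1 atm) above the reactant at its lowest located minimum at ωB97M-V/def2-TZVP//B3LYP-D3(BJ)/def2-SVP in the gas phase that comes to 39.6 kcal/mol. Can the low modes be left as they are in that treatment? The treatment after Grimme answers with a barrier in free energy (low modes after Grimme, 1 atm) above the reactant at its lowest located minimum at ωB97M-V/def2-TZVP//B3LYP-D3(BJ)/def2-SVP in the gas phase that comes to 40.0 kcal/mol. The standard state remains to be checked: the harmonic treatment gives a barrier in free energy (harmonic, 1 M) above the reactant at its lowest located minimum at ωB97M-V/def2-TZVP//B3LYP-D3(BJ)/def2-SVP in the gas phase that comes to 39.6 kcal/mol.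

Now the electronic energy itself has to be questioned, with the structures held fixed. Keeping the structures of the saddle point and of the minima on both sides as B3LYP-D3(BJ)/def2-SVP gave them, the barrier in electronic energy above the reactant at its lowest located minimum in the gas phase is 36.8 kcal/mol at B3LYP-D3(BJ)/def2-SVP, 39.5 kcal/mol at M06-2X/6-311+G(d,p), 39.0 kcal/mol at M06-2X/def2-TZVP, 41.5 kcal/mol at PBE0-D3(BJ)/def2-TZVP and 43.0 kcal/mol at ωB97M-V/def2-TZVP. Each of these can be set against the method of the geometry. In electronic energy in the gas phase, the change from B3LYP-D3(BJ)/def2-SVP to M06-2X/6-311+G(d,p)//B3LYP-D3(BJ)/def2-SVP raises the barrier, counted from the reactant at its lowest located minimum, by 2.7 kcal/mol.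

A sceptic still has to ask about the surroundings. Everything so far treats the molecule alone. Two solvents come up here: going from the gas phase to the SMD (solvation model based on density) continuum model of acetonitrile at B3LYP-D3(BJ)/def2-SVP, in electronic energy, moves the barrier, counted from the reactant at its lowest located minimum, by 0.5 kcal/mol, which counts as about the same, and going from the gas phase to the SMD (solvation model based on density) continuum model of toluene at B3LYP-D3(BJ)/def2-SVP, in electronic energy, moves the barrier, counted from the reactant at its lowest located minimum, by 0.6 kcal/mol, which counts as about the same.

Where does the step lead? The path has a 12.7 kcal/mol reaction energy in electronic energy between the minima at the two ends of the path at B3LYP-D3(BJ)/def2-SVP in the gas phase. The step also has a 15.9 kcal/mol reaction energy in electronic energy between the minima at the two ends of the path at ωB97M-V/def2-TZVP//B3LYP-D3(BJ)/def2-SVP in the gas phase.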